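Problem. For the step `C=[C:4](/[N:8]=[CH:2]/N)[C:7](C)=O>>C=[C:4]=[N:8][CH:2](N)[C:7](C)=O`, how high is the barrier, and which of the two bonds to the migrating carbon, C7-C4 or C7-C2, is further along at the transition state? The convention for the answer is this: unless something else is named, an energy here is an electronic energy at B3LYP-D3/TZVP in the gas phase, and a barrier is counted from the reactant as the data set optimised it on its own. The RGD1 data set reports no path followed from this saddle point at a DFT level; it assigned the saddle point to this reaction with a trained classifier; the energies, at B3LYP-D3/TZVP, are the set's own, and the bond orders and charges are ours, at B3LYP-D3(BJ)/def2-SVP on the set's geometries.

Solution. Begin with the drawn structures. In the reactant `C=[C:4](/[N:8]=[CH:2]/N)[C:7](C)=O` the carbonyl carbon C7 of the acetyl group is bonded to C4. C4 also carries a terminal methylene group by a double bond and the nitrogen N8 by a single bond. N8 is doubly bonded to C2, and C2 bears the amino group. In the product `C=[C:4]=[N:8][CH:2](N)[C:7](C)=O` C7 is bonded to C2, which has four single bonds, and C4 stands between two double bonds, one to the methylene carbon and one to N8. So C7-C2 forms and C7-C4 breaks. C4-N8 rises to a double bond, and C2-N8 drops to a single bond. The acetyl group changes its place across the three atoms C4, N8 and C2, and with C7 these atoms make a ring of four at the saddle point.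

What would one expect from the structures alone? The forecaster reasoned that the reactant loses the conjugation of its acetyl group and that the product gains a reactive cumulated unit. It therefore expected the product to lie above the reactant and the barrier to be high. The forecaster thought that the carbonyl oxygen and the lone pair on nitrogen should let C7 interact with both termini, so that the barrier would stay below that of a shift of a plain alkyl group. The forecaster pictured C7 between C4 and C2 with both partial bonds long. It expected the breaking bond to be the shorter of the two, because it judged the reactant side to be the more stable side, but this reasoning runs Hammond's postulate backwards: an uphill step points to a product-like transition state, with the breaking bond the longer.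

Now the height of the barrier. The calculation gives an 87.4 kcal/mol barrier in electronic energy at B3LYP-D3/TZVP in the gas phase (above the reactant as the data set optimised it on its own). On this energy: the blind forecast of 39.0 kcal/mol for the barrier in electronic energy at B3LYP-D3/TZVP in the gas phase (above the reactant as the data set optimised it on its own) came out 48.4 kcal/mol too low. For the balance between the two sides the calculation gives an 18.1 kcal/mol reaction energy in electronic energy at B3LYP-D3/TZVP in the gas phase (between the molecules of the two sides, each as the data set optimised it on its own). For the way back it gives a reverse barrier in electronic energy at B3LYP-D3/TZVP in the gas phase (above the product as the data set optimised it on its own) that comes to 69.3 kcal/mol.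

Next the geometry of the four-membered ring. The calculated saddle point has C7-C2 at 2.03 Å and C7-C4 at 2.04 Å at the transition state. On the forming bond: the forecast of 2.15 Å for C7-C2 came out 0.12 Å too long, which counts as a hit. On the breaking bond: the forecast of 2.05 Å for C7-C4 came out 0.01 Å too long, which counts as a hit.

The two lengths do not say how far each bond has changed, and bond orders are needed for that. A word on terms: by bond order is meant the Wiberg bond order in the IAO basis, by charge the IAO charge, at B3LYP-D3(BJ)/def2-SVP on the data set's geometries. The calculation shows C7-C2 with a bond order of 0.35 at the transition state and C7-C4 with a bond order of 0.36. The two bonds to nitrogen appear as C4-N8 with a bond order of 1.44 and C2-N8 with a bond order of 1.25. On how far each has come: C7-C2 stands at 38% of its change in bond order, and C7-C4 stands at 64% of its change in bond order. On the two bonds to C7: C7-C4 is further along than C7-C2 at the transition state. On the position of the saddle point: the two forming and breaking bonds have made 51% of their change in bond order on average at the transition state, and the transition state is central.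

The answer: a barrier of 87.4 kcal/mol in electronic energy at B3LYP-D3/TZVP in the gas phase (above the reactant as the data set optimised it on its own); C7-C4 further along than C7-C2 at the transition state.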